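`[CH2:6]=[S+:3][O-:5].O=C(c1ccco1)[CH:2]=[CH2:4]`

Five atoms make up the ring in which the bonds change: C6, S3 and O5 come from the sulfine, C2 and C4 from the alkene. The reaction as drawn is `[CH2:6]=[S+:3][O-:5].O=C(c1ccco1)[CH:2]=[CH2:4]>>O=C(c1ccco1)[C@@H:2]1[CH2:6][S:3][O:5][CH2:4]1`. As drawn, from left to right, this step is a 1,3-dipolar cycloaddition of a sulfine (a thiocarbonyl oxide) to an alkene.

Take the left side atom by atom. In the sulfine, C6 is a methylene end, double-bonded to S3, and S3 carries O5; the drawing puts a formal plus charge on S3 and a formal minus charge on O5. In the alkene, C4 is the terminal methylene and C2 is the inner carbon. C2 carries the carbonyl group, whose carbon is joined in turn to a furan ring. The carbonyl group and the furan ring are drawn alike on both sides.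

On the right side, C6 is bonded to C2 and O5 is bonded to C4, so a ring closes that runs C2, C6, S3, O5, C4 and back to C2. Two bonds form, C6-C2 and O5-C4. C2-C4 drops to a single bond, and so does C6-S3. S3 and O5 stay joined in the ring as drawn, and the formal charges are gone. The transition state on this path is the exo one, and it is s-cis at the carbonyl group on C2. Along the path the bonds change in one stage.

For what comes next, unless something else is named, an energy here is an electronic energy at B3LYP-D3(BJ)/def2-SVP in the gas phase, and a barrier is counted from the complex of the two partners. Bond orders are Wiberg bond orders in the IAO basis.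

Take the two gaps that have to close, C6-C2 and O5-C4. 3% into the stretch of the path in which the bonds change, the electronic energy at B3LYP-D3(BJ)/def2-SVP in the gas phase stands at 6.0 kcal/mol above the complex of the two partners; C6-C2 is 2.88 Å long (bond order 0.04), O5-C4 is 2.45 Å long (0.08).

Where does the transition state lie? The transition state lies at 47% of the stretch of the path in which the bonds change. Judged by how far the bond changes have come, the transition state is early.

What do C6-C2 and O5-C4 look like at that point? 47% into the stretch of the path in which the bonds change, the electronic energy at B3LYP-D3(BJ)/def2-SVP in the gas phase stands at 15.5 kcal/mol above the complex of the two partners; C6-C2 is 2.37 Å long (bond order 0.31), O5-C4 is 1.99 Å long (0.42).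

How high is the pass that the atoms have to cross? The climb comes out as a barrier of 15.5 kcal/mol in electronic energy above the complex of the two partners at B3LYP-D3(BJ)/def2-SVP in the gas phase. Beside it stands a barrier of 22.4 kcal/mol in electronic energy above the complex of the two partners at ωB97M-V/def2-TZVP//B3LYP-D3(BJ)/def2-SVP in the gas phase.

Now return to C6-C2 and O5-C4. 96% into the stretch of the path in which the bonds change, the electronic energy at B3LYP-D3(BJ)/def2-SVP in the gas phase stands at 21.9 kcal/mol below the complex of the two partners; C6-C2 is 1.76 Å long (bond order 0.89), O5-C4 is 1.49 Å long (0.93). At 96% of that stretch the path is not yet at its end: the energy there lies 11.5 kcal/mol above the minimum at the product end of the path. The step has a -33.4 kcal/mol reaction energy in electronic energy between the minima at the two ends of the path at B3LYP-D3(BJ)/def2-SVP in the gas phase. Oxidised sulfur needs a larger basis than def2-SVP. B3LYP-D3(BJ)/def2-SVP puts this step's reaction energy too low: on the same geometries ωB97M-V/def2-TZVP gives -29.1 kcal/mol.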